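Across `CCC(C)(C)[CH:1]=[O+:6][BH3-:5]>>CCC(C)(C)[CH2:1][O:6][BH2:5]`, the bond H5-C1 has to be made and the bond B5-H5 has to be broken. The step drawn here, read from left to right, is a hydride shift from boron to carbon in the Lewis adduct of a borane and a carbonyl compound.

What do the two structures show? On the left, C1 carries one hydrogen, a quaternary carbon with two methyl groups and an ethyl group, and a double bond to O6. O6 is also bonded to B5, and B5 holds three hydrogens, H5 among them. The drawing puts a formal positive charge on O6 and a formal negative charge on B5. On the right, the former H5 stands on C1 as that carbon's second hydrogen. C1-O6 drops to a single bond. B5 keeps two hydrogens and its bond to O6, and neither atom bears a formal charge.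

Where do the geometries come from? The saddle point between these structures and the minima on both sides were optimised at B3LYP-D3(BJ)/def2-SVP. Each other level named below is a single point on those geometries.

How high is the barrier for carrying H5 from B5 to C1? Unless something else is named, an energy here is an electronic energy at B3LYP-D3(BJ)/def2-SVP in the gas phase, and a barrier is counted from the reactant at its lowest located minimum. On its way between the two atoms, H5 meets a 15.4 kcal/mol barrier in electronic energy above the reactant at its lowest located minimum at B3LYP-D3(BJ)/def2-SVP in the gas phase.

What do the other levels give for this saddle point? One single point yields a 15.8 kcal/mol barrier in electronic energy above the reactant at its lowest located minimum at B3LYP/6-31G(d)//B3LYP-D3(BJ)/def2-SVP in the gas phase. Changing the basis set brings a 16.4 kcal/mol barrier in electronic energy above the reactant at its lowest located minimum at B3LYP/def2-SVP//B3LYP-D3(BJ)/def2-SVP in the gas phase. Changing both functional and basis set brings a 13.8 kcal/mol barrier in electronic energy above the reactant at its lowest located minimum at M06-2X/def2-TZVP//B3LYP-D3(BJ)/def2-SVP in the gas phase.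

What separates the two ends of the step? The geometry's own level has a reaction energy in electronic energy between the reactant and the product, each at its lowest located minimum at B3LYP-D3(BJ)/def2-SVP in the gas phase that comes to -36.5 kcal/mol. Next stands a reaction energy in electronic energy between the reactant and the product, each at its lowest located minimum at B3LYP/6-31G(d)//B3LYP-D3(BJ)/def2-SVP in the gas phase that comes to -35.3 kcal/mol. Then comes a reaction energy in electronic energy between the reactant and the product, each at its lowest located minimum at B3LYP/def2-SVP//B3LYP-D3(BJ)/def2-SVP in the gas phase that comes to -35.6 kcal/mol. The last entry is a reaction energy in electronic energy between the reactant and the product, each at its lowest located minimum at M06-2X/def2-TZVP//B3LYP-D3(BJ)/def2-SVP in the gas phase that comes to -39.3 kcal/mol.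

How far does each barrier lie from the one at the geometry's own level? Taking the levels in the same order, going from B3LYP-D3(BJ)/def2-SVP to B3LYP/6-31G(d)//B3LYP-D3(BJ)/def2-SVP, in electronic energy in the gas phase, moves the barrier, counted from the reactant at its lowest located minimum, by 0.4 kcal/mol, which counts as about the same. Then, going from B3LYP-D3(BJ)/def2-SVP to B3LYP/def2-SVP//B3LYP-D3(BJ)/def2-SVP, in electronic energy in the gas phase, moves the barrier, counted from the reactant at its lowest located minimum, by 1.0 kcal/mol, which counts as about the same. Finally, going from B3LYP-D3(BJ)/def2-SVP to M06-2X/def2-TZVP//B3LYP-D3(BJ)/def2-SVP, in electronic energy in the gas phase, lowers the barrier, counted from the reactant at its lowest located minimum, by 1.6 kcal/mol.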